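`CCC[NH2+:6][BH3-:4].C[C:5](CF)=[O:2]>>CCC[NH:6][BH2:4].C[C@H:5](CF)[OH:2]`

`CCC[NH2+:6][BH3-:4].C[C:5](CC(F)F)=[O:2]>>CCC[NH:6][BH2:4].C[C@@H:5](CC(F)F)[OH:2]`

The two reactions shown share their class: either one, taken from left to right as drawn, is a transfer of two hydrogens from an amine borane to a carbonyl group.

One swap separates the two ketones: the carbon next to C5 bears a fluorine in the fluoro member and a difluoromethyl group in the difluoromethyl member. The left-hand side of each reaction holds that ketone and the amine borane. The ketone has its carbonyl at C5-O2, with a methyl group on C5. In the amine borane, N6 bears a propyl chain and two hydrogens, one of them H6, and B4 bears three hydrogens, one of them H4. N6 carries a formal plus charge and B4 a formal minus charge. The right-hand side of each reaction holds a neutral boron-nitrogen compound and an alcohol, with O2 and the former H4 both attached to C5 and the former H6 on O2. The right-hand side has two bonds that the left-hand side lacks: H4-C5 and H6-O2. Two bonds are gone: B4-H4 and H6-N6. C5-O2 drops to a single bond. On the left-hand side the changed group sits next to the carbonyl carbon C5, and on the right-hand side it sits next to the alcohol carbon C5, one atom away from the bonds that change.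

The same structures, optimised at B3LYP-D3(BJ)/def2-SVP, are used for both kinds of energy, and the harmonic frequencies come from that level; the level B3LYP-D3(BJ)/def2-SVP and the gas phase are common to the four reaction energies; two reaction energies within 1.0 kcal/mol of each other are too close to call; otherwise the more negative one is named as the lower; right-hand side less left-hand side, taken between the separate, relaxed molecules of the two sides: that is either member's reaction energy; in the free energies the temperature is 298.15 K and each molecule is an ideal gas at 1 atm.

In electronic energy the reaction energy of the fluoro member is -20.3 kcal/mol and that of the difluoromethyl member -18.9 kcal/mol; the fluoro member's reaction energy is the lower of the two, by 1.4 kcal/mol.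

The fluoro member's reaction energy in free energy amounts to -17.4 kcal/mol, the difluoromethyl member's to -16.5 kcal/mol: a difference of 0.9 kcal/mol, too close to call.

The difference, the difluoromethyl member's reaction energy less the fluoro member's, is what a formal exchange would cost or give: the difluoromethyl member's reaction forwards together with the fluoro member's backwards.

Between electronic energy and free energy the shifts in reaction energy are +2.9 kcal/mol for the fluoro member, +2.4 kcal/mol for the difluoromethyl member; that takes the difference from +1.4 kcal/mol to +0.9 kcal/mol: a change of 0.5 kcal/mol.

From 249 reactions of this class 271 pairs were formed and counted: by size, reaction energies shift by 2.0 kcal/mol in the median and differences change by 0.4 kcal/mol; eight in ten differences change by no more than 0.8 kcal/mol; for the 198 pairs that can be ranked in electronic energy, the ranking in free energy is the same in 184, reversed in none and too close to call in 14; this pair was itself counted.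

If a further pair from the class is to be judged, carry the difference in electronic energy over unchanged; eight times out of ten the difference in free energy lies within 0.8 kcal/mol of that; of the 198 ranked pairs the ranking survives in 184; one reaction energy alone shifts by 2.0 kcal/mol in the median, at least double the 0.4 kcal/mol of a difference; the accuracy of the harmonic treatment is not what these counts test.

Held against that rule, this pair's difference changes by 0.5 kcal/mol, within the rule's 0.8 kcal/mol; in electronic energy the lower reaction energy belongs to the fluoro member; in free energy the call is too close.

How often such an estimate holds was counted on some computed cases of the class; for further cases it may hold less often.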